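`c1ccc([C:2]#[N+:7][CH2-:6])cc1.c1cc([C:5]#[CH:1])co1`

Two bonds have to be made, C2-C1 and C6-C5, in the reaction `c1ccc([C:2]#[N+:7][CH2-:6])cc1.c1cc([C:5]#[CH:1])co1>>c1ccc([C:2]2=[N:7][CH2:6][C:5](c3ccoc3)=[CH:1]2)cc1`. The step drawn here, read from left to right, is a 1,3-dipolar cycloaddition of a nitrile ylide to an alkyne.

The nitrile ylide `[CH2-:6][N+:7]#[C:2]c1ccccc1` carries a phenyl group on C2. C2 is triply bonded to N7, which bears the formal positive charge, and N7 is joined to C6, a methylene end with the formal negative charge. The alkyne `[CH:1]#[C:5]c1ccoc1` has a furan ring on C5 and a hydrogen on its terminal carbon C1. So C2 and C6 are the two ends of the ylide with N7 between them, and C1 and C5 are the two carbons of the triple bond. C2 has to bond to C1, and C6 to C5.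

The product `[CH:1]1=[C:5](c2ccoc2)[CH2:6][N:7]=[C:2]1c1ccccc1` holds a new five-membered ring with one nitrogen atom in it. In that ring N7 stands between C2 and C6, and C5 stands between C6 and C1. C1-C5 is drawn triple in the alkyne and double in the ring, and C2-N7 triple in the ylide and double in the ring. No bond is drawn as broken outright, and neither N7 nor C6 carries a formal charge in the product. The phenyl and furan rings stay where they are, on C2 and on C5.

Barriers are counted from the complex of the two partners; unless something else is named they are given in electronic energy, in the gas phase, at B3LYP-D3(BJ)/def2-SVP. By bond order is meant the Wiberg bond order in the IAO basis, by charge the IAO charge.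

The atoms to watch on the path are C2 and C1, and C6 and C5. 24% into the stretch of the path in which the bonds change, the electronic energy at B3LYP-D3(BJ)/def2-SVP in the gas phase stands at 10.4 kcal/mol above the complex of the two partners; C2-C1 is 2.39 Å long (bond order 0.21), C6-C5 is 2.67 Å long (0.14).

Where does the transition state lie? The transition state comes at 28% of the stretch of the path in which the bonds change. For that saddle point the computed figure is a 10.5 kcal/mol barrier in electronic energy above the complex of the two partners at B3LYP-D3(BJ)/def2-SVP in the gas phase. Beside it stands a 12.8 kcal/mol barrier in electronic energy above the complex of the two partners at ωB97M-V/def2-TZVP//B3LYP-D3(BJ)/def2-SVP in the gas phase.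

How far have the two forming bonds come at the transition state? The two forming bonds have made 18% of their change in bond order at the transition state, on average: by that measure (under 40% early, over 60% late) it is early; where it lies on the way, in per cent of the stretch, is another measure.

Do the two new bonds change together or one after the other? Along the path C2-C1 and C6-C5 change together. And where along the stretch does each of them stand at the middle of its change? C2-C1 is half changed at 51% of the stretch of the path in which the bonds change, and C6-C5 is half changed at 54% of that stretch. The path has a single stage.

C2 and C1, and C6 and C5, are again the atoms to read. 76% into the stretch of the path in which the bonds change, the electronic energy at B3LYP-D3(BJ)/def2-SVP in the gas phase stands at 31.1 kcal/mol below the complex of the two partners; C2-C1 is 1.85 Å long (bond order 0.86), C6-C5 is 1.89 Å long (0.80). The point at 76% of that stretch is not the path's end: its energy stands 58.5 kcal/mol above the minimum at the product end of the path. The calculation gives a -89.6 kcal/mol reaction energy in electronic energy between the minima at the two ends of the path at B3LYP-D3(BJ)/def2-SVP in the gas phase.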